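The bonds to be made and broken are named by the atom labels of the reaction as drawn, `C[C:1]1=[C:11](c2ccccn2)[CH2:6][CH:5]=[CH:8][CH2:9]1>>C[c:1]1[c:11](-c2ccccn2)[cH:6][cH:5][cH:8][cH:9]1.[H][H]`. As drawn, from left to right, this step is a loss of dihydrogen from a cyclohexa-1,4-diene to an arene. H6-H9 is the one new bond, and H6-C6 and C9-H9 are the two that are gone. The reactant is a six-membered carbon ring with two double bonds; a methyl group and a pyridine ring, joined through the carbon next to its nitrogen, stand on neighbouring ring carbons. C1 bears the methyl group and C11 the pyridine ring, and these two atoms share the double bond C11-C1, while C8-C5 is the other double bond. C6 and C9 are the two methylene carbons of the ring, each drawn with two hydrogens: C6 is bonded to C11 and C5, C9 to C1 and C8. The product side holds two molecules. One is the arene, a benzene ring that carries the methyl group on C1 and the pyridine ring on C11, with one hydrogen each on C6, C5, C8 and C9. The other is dihydrogen, whose atoms H6 and H9 stood on C6 and C9 in the reactant.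

Reaction energies are differences between the separate, relaxed molecules of the two sides; the energies are electronic, in the gas phase; the two levels differ in how the energy is computed, not in the structures: the geometries are those of B3LYP-D3(BJ)/def2-SVP. At B3LYP/def2-SVP this step's reaction energy is -2.5 kcal/mol; at B3LYP-D3(BJ)/def2-SVP it is -1.1 kcal/mol; the shift is +1.4 kcal/mol. In this class, with 117 steps counted, the median shift is +1.3 kcal/mol, with eight of ten between +1.2 kcal/mol and +1.9 kcal/mol; this step is among those counted and lies inside that span. With a further step of this class in hand, the estimate of the reaction energy at B3LYP-D3(BJ)/def2-SVP is the value at B3LYP/def2-SVP plus 1.3 kcal/mol, with a margin of 0.6 kcal/mol, as far as that span reaches from the median; the margin tells how well the one level can stand in for the other in this class, not how accurate either is. For this step the rule yields -2.5 kcal/mol plus 1.3 kcal/mol, that is -1.2 kcal/mol, where B3LYP-D3(BJ)/def2-SVP gives -1.1 kcal/mol; the two values lie 0.1 kcal/mol apart, inside the margin.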